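Which bonds do you have to make and break in `c1coc([C@@H:5]2[CH:2]=[CH:6][S:7]2)n1>>c1coc(/[CH:5]=[CH:2]/[CH:6]=[S:7])n1`? As drawn, from left to right, this step is a four-electron ring opening of a 2H-thiete. What is on the left? The reactant is a four-membered ring of three carbons and one sulfur. C5 is its saturated carbon, a stereocentre bonded to S7 and C2, and it carries one hydrogen and an oxazole ring, attached through the carbon between that ring's oxygen and nitrogen. C2 and C6 share the ring's double bond, and each carries one hydrogen. What is on the right? The product is an open-chain thioaldehyde, with S7 as its terminal sulfur and the oxazole at the other end of the chain. S7-C5 breaks, and the four-membered ring is gone. C2-C5 rises to a double bond, drawn trans, with the oxazole and C6 on opposite sides. S7-C6 rises to a double bond, and C6-C2 drops to a single bond. The stereocentre at C5 is gone too. Reaction energies are differences between the reactant and the product, each at its lowest located minimum; the energies are electronic, in the gas phase; the geometries come from B3LYP-D3(BJ)/def2-SVP and stay the same at both levels. At M06-2X/def2-TZVP this step's reaction energy is -9.9 kcal/mol; at ωB97M-V/def2-TZVP it is -7.7 kcal/mol; that is a shift of +2.2 kcal/mol. For this class (106 counted steps), the same change of level shifts the reaction energy by +1.4 kcal/mol in the median, by +0.6 kcal/mol to +2.1 kcal/mol in eight of ten; this step, one of those counted, lies over that span. On a further step of the class, add 1.4 kcal/mol to its reaction energy at M06-2X/def2-TZVP to estimate the one at ωB97M-V/def2-TZVP, usually to within 0.8 kcal/mol, that span's farthest reach from its median; what the margin covers is the shift's spread among the counted steps, not the error of either level; in this class the margin exceeds half of the median shift (0.8 kcal/mol against 1.4 kcal/mol): eight of ten counted steps shift the same way, by anything from +0.6 kcal/mol to +2.1 kcal/mol, so the rule gives the direction rather than the size. Applied to this step, the rule turns -9.9 kcal/mol into -8.5 kcal/mol (plus 1.4 kcal/mol); the value computed at ωB97M-V/def2-TZVP is -7.7 kcal/mol, a gap of 0.8 kcal/mol, inside the margin; taken over unchanged, the value at M06-2X/def2-TZVP would lie 2.2 kcal/mol from the one at ωB97M-V/def2-TZVP; since the margin is the span's longer side, a step beyond the end nearer the median can still lie inside it.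

How often such an estimate holds was counted on some computed cases of the class; for further cases it may hold less often.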